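`[SH-:7].C[C@@H:1](c1ccccc1)[Br:6]`

Student: When hydrosulfide meets this benzylic bromide, what happens to the bonds along the way, and how high is the hill?

Two bonds are in play. S7-C1 forms, and C1-Br6 breaks. Let us write the species down. The sulfur anion is `[SH-:7]`, and the bromide is `C[C@@H:1](c1ccccc1)[Br:6]`. In it C1 carries four things: a methyl group, a phenyl ring, a hydrogen and Br6. The products are the thiol `C[C@H:1](c1ccccc1)[SH:7]` and the free bromide ion `[Br-:6]`. The negative formal charge starts on S7 and ends on Br6. The stereo descriptor at C1 is written the other way round in the product, while the methyl group, the phenyl ring and the hydrogen stay where they are bonded.

That is all the drawings tell us. They leave three things open. Do the two bonds change in step, or does one run in front of the other? Where on the path does the transition state lie? And how high is the barrier?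

To answer, we walk along the computed path from the reactant end to the product end and keep an eye on two distances, the one from sulfur to carbon and the one from carbon to bromine. A word on conventions: by bond order is meant the Wiberg bond order in the IAO basis, by charge the IAO charge. For the energies, what follows is electronic energy at B3LYP-D3(BJ)/ma-def2-SVP (with p functions on hydrogen) in a conductor-like polarizable continuum model of acetonitrile wherever nothing else is named, with each barrier counted from the complex of the two partners; the geometries were optimised in that medium too.

Start near the reactant end and look at where S7 and Br6 stand around C1: at 3% of the stretch of the path in which the bonds change the electronic energy at B3LYP-D3(BJ)/ma-def2-SVP (with p functions on hydrogen) in a conductor-like polarizable continuum model of acetonitrile is 3.5 kcal/mol above the complex of the two partners, with S7-C1 at 3.42 Å (bond order 0.03), C1-Br6 at 2.18 Å (0.78).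

Now comes the question of the summit. In the calculation, the transition state comes at 37% of the stretch of the path in which the bonds change. The top of the path corresponds to an 8.2 kcal/mol barrier in electronic energy above the complex of the two partners at B3LYP-D3(BJ)/ma-def2-SVP (with p functions on hydrogen) in a conductor-like polarizable continuum model of acetonitrile. A single-point energy on the same geometries yields a 14.3 kcal/mol barrier in electronic energy above the complex of the two partners at ωB97M-V/def2-TZVP//B3LYP-D3(BJ)/ma-def2-SVP (with p functions on hydrogen) in a conductor-like polarizable continuum model of acetonitrile.

Next, go past the summit toward the product side and look at the same two distances and bond orders again. There, at 77% of the stretch of the path in which the bonds change the electronic energy at B3LYP-D3(BJ)/ma-def2-SVP (with p functions on hydrogen) in a conductor-like polarizable continuum model of acetonitrile is 1.3 kcal/mol below the complex of the two partners, with S7-C1 at 2.45 Å (bond order 0.66), C1-Br6 at 3.05 Å (0.06). Set these values beside those of the starting point and read off for yourself what each of the two bonds has done.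

That leaves your question about timing. How does the sequence of the two bond changes come out when the whole path is followed? In the computed bond orders, along the path S7-C1 lags behind C1-Br6.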